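Notes on one pair, for later use. The hydrogen member: `[CH:6]#[N+:2][O-:3].c1coc([CH:9]=[O:1])n1>>c1coc([C@H:9]2[O:3][N:2]=[CH:6][O:1]2)n1`. The bromo member: `Br[C:6]#[N+:2][O-:3].c1coc([CH:9]=[O:1])n1>>Br[C:6]1=[N:2][O:3][C@H:9](c2ncco2)[O:1]1`. The pair shown is made of two reactions of a single class: each time, from left to right as drawn, a 1,3-dipolar cycloaddition of a nitrile oxide to a carbonyl group.

Same in both: the aldehyde on the left-hand side, a five-membered ring with one ring oxygen and one ring nitrogen, with the carbonyl carbon C9 on the ring carbon between them and O1 as the carbonyl oxygen. Beside it stands the nitrile oxide, a chain of C6, N2 and O3, with a triple bond C6-N2, a positive formal charge on N2 and a negative one on O3. The right-hand side of each member is one molecule, with a new five-membered ring made of C6, N2, O3, C9 and O1; the aldehyde's ring is a substituent on C9. Two bonds form, the same two in both members: C6-O1 and O3-C9. No bond is gone outright. O1-C9 drops to a single bond, C6-N2 is double on the right-hand side, and both formal charges are gone. The one group that changes is the one on C6: the hydrogen member has a hydrogen atom there, the bromo member a bromine atom. On the left-hand side it stands on the carbon end of the nitrile oxide; on the right-hand side, on the ring carbon between N2 and O1. On both sides the group sits directly on an atom whose bonds change.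

Reactants and products keep their gas-phase structures, and the solvent model is applied to these in a single-point calculation; both reaction energies are defined alike: the difference between the separate, relaxed molecules of the two sides, with the left-hand side subtracted; reaction energies are ranked with their signs, the more negative being the lower, and not ranked at 1.0 kcal/mol or less apart; the four reaction energies are electronic energies, computed at B3LYP-D3(BJ)/def2-SVP. Taken in the gas phase, the reaction energy is -28.9 kcal/mol in the hydrogen member's case and -32.7 kcal/mol in the bromo member's; the difference comes to 3.8 kcal/mol, and the lower value belongs to the bromo member. For the reaction energy in a conductor-like polarizable continuum model of acetonitrile the calculation returns -26.6 kcal/mol for the hydrogen member and -30.2 kcal/mol for the bromo member; the two differ by 3.6 kcal/mol, with the bromo member the lower. Subtracting the hydrogen member's reaction energy from the bromo member's gives the energy of a formal exchange: the bromo member's reaction forwards, the hydrogen member's backwards. As the medium changes, the hydrogen member's reaction energy shifts by +2.3 kcal/mol, the bromo member's by +2.5 kcal/mol; that takes the difference from -3.8 kcal/mol to -3.6 kcal/mol: a change of 0.2 kcal/mol. The count for this class covers 42 pairs built from 42 reactions: a reaction energy shifts by 2.7 kcal/mol in the median, a difference by 0.4 kcal/mol (sizes only); eight in ten differences change by 0.7 kcal/mol at most; for the 40 pairs that can be ranked in the gas phase, the ranking in the conductor-like model of acetonitrile is the same in 37, reversed in none and too close to call in 3; the pairs counted for the class include this pair. Looking ahead to the next pair of this class, carry the difference in the gas phase over unchanged; eight times out of ten the difference in the conductor-like model of acetonitrile lies within 0.7 kcal/mol of that; of the 40 ranked pairs the ranking survives in 37; one reaction energy alone shifts by 2.7 kcal/mol in the median, at least double the 0.4 kcal/mol of a difference; whether the continuum model is right in itself, these counts do not say. The rule, applied to this pair, misses by 0.2 kcal/mol, within the 0.7 kcal/mol allowed; the bromo member stays the lower member, in the gas phase and in the conductor-like model of acetonitrile.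

How often such an estimate holds was counted on some computed cases of the class; for further cases it may hold less often.

B3LYP-D3(BJ)/def2-SVP puts the gas-phase reaction energies too high: on the same geometries ωB97M-V/def2-TZVP gives -37.1 kcal/mol for the hydrogen member and -42.4 kcal/mol for the bromo member.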